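Four bonds are at stake in `CC[C:3]([CH+]/[CH:4]=[CH:7]/C(F)(F)F)=[CH2:6]>>CC[C+:3]1C=[CH:4][C@@H:7](C(F)(F)F)[CH2:6]1`: C6-C7, C6-C3, C4-C7 and the bond from C4 to the unlabelled methine carbon. The step drawn here, read from left to right, is a 4 pi electrocyclic ring closure of a pentadienyl cation.

The reactant is an open-chain cation with five carbons in a row: C6, C3, an unlabelled methine carbon, C4 and C7. Its formal positive charge stands on that methine carbon, which links C3 to C4. On one side of the charged carbon lies the C6-C3 double bond, and on the other side lies the C4-C7 double bond. C6 is a methylene end with two hydrogens. C3 carries an ethyl group, and C4 bears one hydrogen. C7, the other end of the chain, bears one hydrogen and a trifluoromethyl group. The C4-C7 double bond is drawn trans, with the charged methine carbon and the trifluoromethyl group on opposite sides.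

The two chain ends are the atoms that join: C6-C7 forms as a new carbon-carbon single bond. C6-C3 drops to a single bond, and C4-C7 drops to a single bond. The methine carbon gains a double bond to C4 and loses its formal charge.

The product `CC[C+:3]1C=[CH:4][C@@H:7](C(F)(F)F)[CH2:6]1` holds a five-membered carbocycle. In this ring, C3 bears the ethyl group and the formal positive charge, C6 is a methylene carbon, and C7 is a stereocentre with its hydrogen and trifluoromethyl group.

Both barriers are electronic energies in the gas phase, counted from the reactant at its lowest located minimum, on geometries from B3LYP-D3(BJ)/def2-SVP. From M06-2X/def2-TZVP to ωB97M-V/def2-TZVP this step's barrier goes from 10.0 kcal/mol to 8.5 kcal/mol: by -1.5 kcal/mol. The 188 steps of its class computed alike show -1.2 kcal/mol in the median for that change, eight of ten between -1.7 kcal/mol and -0.8 kcal/mol: this step lies inside that span. What to allow for on a next step of this class computed alike: 0.5 kcal/mol around the barrier at M06-2X/def2-TZVP with the class's median added, as in eight of ten or more of these steps. On this step itself 10.0 kcal/mol with the median added gives 8.8 kcal/mol, 0.3 kcal/mol from the 8.5 kcal/mol at ωB97M-V/def2-TZVP: within that allowance; with nothing added the two barriers lie 1.5 kcal/mol apart; this step is itself among the 188 steps counted.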